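Look first at what sits around the reacting carbons in `CCO[C:1]1=[CH:2][CH:7]=[CH:4][C@:6]1(C)[CH:5]=O`. The ring has five carbon atoms and two double bonds. C1 and C2 share a double bond, and so do C7 and C4. The saturated ring carbon C6 carries a methyl group and the formyl group, whose carbon is C5. C6 has two ring neighbours: C1 carries the ethoxy group, and C4 carries a hydrogen. The formyl group can move to either one, and on both paths the C5-C6 bond breaks.

The shift onto the substituted carbon is drawn as `CCO[C:1]1=[CH:2][CH:7]=[CH:4][C@:6]1(C)[CH:5]=O>>CCO[C@@:1]1([CH:5]=O)[CH:2]=[CH:7][CH:4]=[C:6]1C`. Here C5-C1 forms, C6-C4 and C2-C7 rise to double bonds, and C1-C2 and C4-C7 drop to single bonds. The shift away from the group is drawn as `CCO[C:1]1=[CH:2][CH:7]=[CH:4][C@:6]1(C)[CH:5]=O>>CCO[C:1]1=[C:6](C)[C@@H:4]([CH:5]=O)[CH:7]=[CH:2]1`. Here C5-C4 forms, C6-C1 and C2-C7 rise to double bonds, and C4-C7 and C1-C2 drop to single bonds.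

From these drawings the forecaster reasoned that the formyl carbon would take up electron density from the ring on its way across. It reasoned that the deciding factor would then be how readily the receiving carbon gives up electrons. The forecaster argued that the ethoxy group should push electron density onto C2 and C4 and leave C1 electron-poor. The forecaster thought that a formyl group landing on C1 would have to pass over the ethoxy group and would build a carbon carrying both groups. It reasoned that the shift onto C1 would forfeit the conjugation of the ethoxy group with the diene, and that this loss should already be felt at the transition state. The forecaster expected that the shift away from the group would have the lower barrier, and it guessed the size of the gap as well.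

The level is ωB97M-V/def2-TZVP//B3LYP-D3(BJ)/def2-SVP in the gas phase, the energies are given in electronic energy and a barrier is counted from the reactant at its lowest located minimum, unless something else is named. On the order of the two barriers, the blind forecast that the shift away from the group path would have the lower barrier holds: the barrier in electronic energy above the reactant at its lowest located minimum at ωB97M-V/def2-TZVP//B3LYP-D3(BJ)/def2-SVP in the gas phase on the shift onto the substituted carbon path, 18.5 kcal/mol, is higher than that on the shift away from the group path, 16.7 kcal/mol. The blind forecast of 4.0 kcal/mol for the gap by which the shift away from the group path would lie below the other, both barriers taken in electronic energy above the reactant at its lowest located minimum at ωB97M-V/def2-TZVP//B3LYP-D3(BJ)/def2-SVP in the gas phase, came out 2.2 kcal/mol too large.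

Set against each other, the barrier in electronic energy above the reactant at its lowest located minimum at ωB97M-V/def2-TZVP//B3LYP-D3(BJ)/def2-SVP in the gas phase of the shift away from the group path lies 1.8 kcal/mol below that of the shift onto the substituted carbon path. The shift away from the group path is favoured over the shift onto the substituted carbon path, of the paths computed.

Next come the structures at the top of each path. The charges are IAO charges and the bond orders are of Wiberg's kind, in the IAO basis, at B3LYP-D3(BJ)/def2-SVP. Looking at the two bonds in play, C5-C6 at the transition state of the shift onto the substituted carbon path, 1.96 Å, is longer than C5-C1, 1.89 Å. On the other path, C5-C4 at the transition state of the shift away from the group path, 1.80 Å, and C5-C6, 1.82 Å, are about the same. The transition state is central in both paths.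

For the migrating carbon, the charge on C5 at the transition state of the shift onto the substituted carbon path, 0.24 e, and that at the transition state of the shift away from the group path, 0.25 e, are about the same. At the receiving end the calculation has C1 with a charge of 0.19 e at the transition state of the shift onto the substituted carbon path, and C4 with a charge of -0.16 e at the transition state of the shift away from the group path.

Turning to the products, the reaction energy in electronic energy between the reactant and the product, each at its lowest located minimum at ωB97M-V/def2-TZVP//B3LYP-D3(BJ)/def2-SVP in the gas phase on the shift away from the group path, 1.0 kcal/mol, is lower than that on the shift onto the substituted carbon path, 7.0 kcal/mol. The calculation used for the geometries has barriers of its own: the barrier in electronic energy above the reactant at its lowest located minimum at B3LYP-D3(BJ)/def2-SVP in the gas phase on the shift away from the group path, 15.3 kcal/mol, is lower than that on the shift onto the substituted carbon path, 17.9 kcal/mol.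

And the C5-C6 distance at the transition state, how does it go with the barrier?

In this pair the lower barrier in electronic energy above the reactant at its lowest located minimum at ωB97M-V/def2-TZVP//B3LYP-D3(BJ)/def2-SVP in the gas phase goes with the shorter C5-C6 distance at the transition state.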